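Every bond of this molecule is the same on both sides of the step: the propyl sulfonamide, the aryl ring with its chlorine and fluorine, and the fused thiophene and pyrimidine rings with their amino group all stay intact. The drawing serves for start and end alike: `CCCS(=O)(=O)Nc1cc[c:5](F)[c:4]([NH:3][C:1]([c:6]2csc3c(N)nc[n:2]c32)=[O:7])c1Cl`

The moving part is C1-N3, the link between the carbonyl carbon and the amide nitrogen. What happens here is a rotation around the carbon-nitrogen bond in an N-aryl amide. C1 carries the fused rings through C6, and N3 carries H3 and the aryl ring through C4. A neural network potential named OrbMol v2 gave energies and geometries.

The forecaster had a note on the starting form, the drawing and the kind of step, and no number. It read the start as the ordinary trans secondary amide, with C4 on the oxygen side and H3 turned toward N2, closing a hydrogen-bonded ring that locked a deep minimum. It reasoned that rotation had to break both the nitrogen-to-carbonyl resonance and that hydrogen bond, and that the aryl ring, already twisted by its chlorine and fluorine neighbours, offered little competition for the nitrogen lone pair. It therefore began from the usual height for a secondary amide, pushed the barrier up for the lost hydrogen bond, and pulled it back a little for relief of crowding. For the end it pictured the cis amide, with the aryl group beside the fused rings, no hydrogen bond, and penalties from bulk and dipoles only partly eased by the heteroaryl turning. At the saddle it saw the nitrogen pyramidalise and the resonance go, leaving C1-N3 almost a single bond.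

The account opens with the energies. Energies are gas-phase electronic energy, measured from the starting minimum. On that scale the calculation shows a barrier of 17.1 kcal/mol. A single initial conformer underlies the barrier. The forecast of 19.0 kcal/mol for the barrier was 1.9 kcal/mol too high. The far minimum lies behind a return barrier of 11.3 kcal/mol. Counted from the start, the final form is 5.8 kcal/mol higher. On the end minus the start the forecaster gave 7.0 kcal/mol, which is 1.2 kcal/mol too high. All of these energies rest on a single method of calculation. OrbMol v2 stands in for ωB97M-V with def2-TZVPD.

The geometry turns on the oxygen O7 and on what faces it. The side of O7 is held by C4 in the form it leaves and by H3 in the form it reaches. The dihedral angle O7-C1-N3-C4 passes from about 5° in the form it leaves to -109° at the saddle and to about -175° in the form it reaches. The torsion angle O7-C1-N3-H3 moves from about 170° in the form it leaves to 124° in the transition state and to about 15° in the form it reaches. At the saddle point both groups on N3 lean away from O7, one on each face of the carbonyl plane. The bond that turns comes next, with its carbonyl partner. C1-N3 stands at 1.44 Å at the transition state, against 1.37 Å in the form it leaves and 1.37 Å in the form it reaches. For the axis at the transition state the guess, 1.44 Å, equals what was computed. C1-O7 passes from 1.21 Å in the form it leaves to 1.20 Å at the transition state and to 1.21 Å in the form it reaches. The nitrogen carries C1, C4 and H3 throughout. The total of the bond angles around N3 goes from 359° in the form it leaves to about 340° in the transition state and to 360° in the form it reaches. The contact from H3 to the pyrimidine ring is the one the forecaster weighed at the start. At the saddle point the distance H3···N2 measures 2.3 Å; it is 2.0 Å in the form it leaves and 4.0 Å in the form it reaches. The aryl ring on C4 and the fused rings on C6 complete the picture. The group joined through C4-N3 turns as well: the twist about C4-N3 (zero when flat) moves from about 60° through about 25° in the transition state to about 55°. A turn about C1-C6 comes with the motion. The path described here is one route around the axis. Only one of the two ways over the top was followed.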